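Notes to self on the ring closure of `C[C:6](=[N:3]\N)/[C:1](N)=[CH:4]/N` to `C[C:6]1=[C:1](N)[CH:4](N)[N:3]1N`.

Bonds to be made and broken: C4-N3 forms, and that is the only bond drawn new. Nothing is cleaved outright. The other three changes are shifts of bond order along the chain. C1-C4 drops to a single bond. C1-C6 rises to a double bond. C6-N3 drops to a single bond. C6 keeps its methyl group, C1 and C4 each keep an amino group, and N3 keeps the amino group on nitrogen. At the saddle point the reacting atoms C4, C1, C6 and N3 form a ring of four atoms.

The saddle point and the minima on both sides were optimised at B3LYP-D3(BJ)/def2-SVP; every other level is a single point on those structures. Convention for these notes: what follows is electronic energy at B3LYP-D3(BJ)/def2-SVP in the gas phase wherever nothing else is named, with each barrier counted from the minimum at the reactant end of the path.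

Open questions. How high is the climb at the level of the geometries? What do the other two levels give for the same climb? What does the reaction energy come to at each? How much does the dispersion term contribute, and how much does the change of functional and basis set move the barrier?

Barriers: with the saddle point and the minima on both sides kept as optimised at B3LYP-D3(BJ)/def2-SVP, the barrier in electronic energy above the minimum at the reactant end of the path in the gas phase comes to 34.4 kcal/mol at B3LYP/def2-SVP, 34.4 kcal/mol at ωB97M-V/def2-TZVP and 34.8 kcal/mol at B3LYP-D3(BJ)/def2-SVP.

Reaction energies, same order of levels. Without the dispersion term the calculation gives a reaction energy of 21.8 kcal/mol in electronic energy between the minima at the two ends of the path at B3LYP/def2-SVP//B3LYP-D3(BJ)/def2-SVP in the gas phase. With it the calculation gives a reaction energy of 22.1 kcal/mol in electronic energy between the minima at the two ends of the path at B3LYP-D3(BJ)/def2-SVP in the gas phase. The third level gives a reaction energy of 17.4 kcal/mol in electronic energy between the minima at the two ends of the path at ωB97M-V/def2-TZVP//B3LYP-D3(BJ)/def2-SVP in the gas phase.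

Now the shifts against the level of the geometries. For the dispersion term, at B3LYP-D3(BJ)/def2-SVP, in electronic energy, the D3(BJ) dispersion term moves the barrier, counted from the minimum at the reactant end of the path, by 0.3 kcal/mol, which counts as about the same. For the other functional and basis set, going from B3LYP-D3(BJ)/def2-SVP to ωB97M-V/def2-TZVP//B3LYP-D3(BJ)/def2-SVP, in electronic energy in the gas phase, moves the barrier, counted from the minimum at the reactant end of the path, by 0.4 kcal/mol, which counts as about the same.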